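Which bonds have to be broken and which made, and between which labelled atoms, when `O=[C:7]1[C@@H:3]2C[C@@H](C3CC3)[C@@H:4]([CH:6]=[CH:9]2)[O:1]1>>O=[C:7]=[O:1].C1CC1[C@@H]1C[CH:3]=[CH:9][CH:6]=[CH:4]1` is read from left to right?

As drawn, from left to right, this step is a retro-Diels-Alder loss of carbon dioxide from the bicyclic adduct of a 2-pyrone and an alkene.

The two bonds that break are C3-C7 and C4-O1, and no two atoms that stand apart on the left are joined on the right. The reactant `O=[C:7]1[O:1][C@@H:4]2[CH:6]=[CH:9][C@H:3]1C[C@H]2C1CC1` is a bicyclic lactone with C3 and C4 as its bridgeheads, spanned by three bridges of two atoms each. One bridge is the ester unit of C7 and O1, and a second is the alkene pair C6 and C9. The third is a methylene group and a ring carbon that bears the cyclopropyl group, and this ring carbon stands next to C4. C7 also carries the carbonyl oxygen. On the right stand two molecules. The first, `O=[C:7]=[O:1]`, is carbon dioxide, built from C7, O1 and that carbonyl oxygen, and O1-C7 rises to a double bond. The second, `[CH:9]1=[CH:3]C[C@@H](C2CC2)[CH:4]=[CH:6]1`, is a six-membered ring with a conjugated diene running from C3 to C4. In this ring, C3-C9 and C6-C4 rise to double bonds and C9-C6 drops to a single bond. C3 and C4 are stereocentres on the left and alkene carbons on the right.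

Each reaction energy is the difference between the separate, relaxed molecules of the two sides: what the product side has, less what the reactant side has; the level is B3LYP-D3(BJ)/def2-SVP in the gas phase, for geometries and harmonic frequencies too; the class is one in which one molecule becomes two; free energies are for ideal gases at 298.15 K, each species at 1 atm. In electronic energy the reaction energy is -2.5 kcal/mol, in free energy -17.8 kcal/mol: this step's correction comes to -15.3 kcal/mol. The entropy term alone comes to -12.9 kcal/mol: two molecules move and turn freely where one did, and what was vibration is now free motion; beside the entropy term stands -2.4 kcal/mol of zero-point energy and thermal enthalpy. Leaving the class aside and counting all 8,144 computed steps in which one molecule becomes two, none larger than 24 non-hydrogen atoms, the median of the corrections is -15.1 kcal/mol and four in five fall between -17.1 kcal/mol and -13.3 kcal/mol; for a step whose class is not counted, that gives: electronic reaction energy less 15.1 kcal/mol, margin 2.0 kcal/mol. That margin comes from the steps counted, most of which lose a small molecule, and does not hold for every class: many steps that split a molecule take off about 18 kcal/mol. Set apart as this class, 384 counted steps show a median correction of -15.2 kcal/mol, with -15.6 kcal/mol to -14.8 kcal/mol for four in five; this step lies inside that range. Knowing the class sharpens the estimate: take 15.2 kcal/mol off the electronic reaction energy of a further step to reach the one in free energy, margin 0.4 kcal/mol (how far that range reaches from its median); it is the correction's spread that the margin measures: how accurate the reaction energy is at this level is another matter. Worked on this step, the rule by the count of molecules gives -17.6 kcal/mol; computed: -17.8 kcal/mol; 0.2 kcal/mol apart, inside the count's margin of 2.0 kcal/mol. With the class's median instead, -2.5 kcal/mol less 15.2 kcal/mol makes -17.7 kcal/mol, 0.1 kcal/mol away from the computed -17.8 kcal/mol, inside the class's margin of 0.4 kcal/mol; the nearer estimate is the class's.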